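Made and broken in `CN(C)[NH:6]/[N:4]=[CH:2]\[CH2:5]C>>C[CH3:5].CN(C)[N:6]=[N+:4]=[CH-:2]`: C5-H6 forms, while C5-C2 and N6-H6 break. The steps of one class all share one pattern of changing bonds between the same elements; in this step a carbon-hydrogen bond forms, a carbon-carbon bond breaks, a hydrogen-nitrogen bond breaks and a nitrogen-nitrogen single bond becomes a double bond; the members are steps that start from one molecule, taken from a public data set and computed anew. Of a structure only the changing bonds, and which of them have an atom in common, decide on membership; 10 non-hydrogen atoms is the largest member's size.

Reading the drawing for my own notes: the reactant `C[CH2:5]/[CH:2]=[N:4]\[NH:6]N(C)C` is an open chain with no ring anywhere. An ethyl group sits on C2, a carbon-nitrogen double bond joins C2 to N4, N4 is bonded to N6, and N6 is bonded to a third nitrogen carrying two methyl groups. That gives three nitrogens in a row. C2 bears one hydrogen besides the ethyl group. C5 is the methylene end of that ethyl group, bonded to C2 and to its methyl carbon. N6 bears H6, the one hydrogen on the nitrogen chain, and N4 bears none. Between N6 and C5 stand N4 and C2, and as drawn C5 and N6 lie on the same side of the double bond.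

One molecule gives two. The first product, `C[CH3:5]`, is ethane, with the former H6 now on C5. The second is `[CH-:2]=[N+:4]=[N:6]N(C)C`. N6-N4 rises to a double bond. In that product N4 carries a formal positive charge and C2 a formal negative charge.

Geometries from B3LYP-D3(BJ)/def2-SVP; on them electronic energies in the gas phase, barriers from the minimum at the reactant end of the path. 82.0 kcal/mol at B3LYP-D3(BJ)/def2-SVP, 89.3 kcal/mol at ωB97M-V/def2-TZVP: this step's barrier moves by +7.3 kcal/mol between the two. Among the 57 steps of its class computed alike the median move is +7.3 kcal/mol; between +5.9 kcal/mol and +8.8 kcal/mol lie eight of ten: this step lies inside that span. For a next step of this class computed alike, add the class's median to its barrier at B3LYP-D3(BJ)/def2-SVP and allow 1.5 kcal/mol either way for the barrier at ωB97M-V/def2-TZVP: of the steps counted, eight of ten or more bear that out. This step itself: 82.0 kcal/mol at B3LYP-D3(BJ)/def2-SVP against 89.3 kcal/mol at ωB97M-V/def2-TZVP, 7.3 kcal/mol apart; with the median added 89.3 kcal/mol, 0.0 kcal/mol apart: within the allowance. This step belongs to the 57 steps counted.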